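The reactant `C[S@@:4](=[O:5])[CH2:2][CH2:1]c1cccc(C#N)c1` is a neutral sulfoxide with an open carbon chain between sulfur and the benzene ring. Its S4 carries a methyl group, the doubly bonded oxygen O5 and the methylene carbon C2, and it is drawn with a defined configuration. C2 bears two hydrogens besides its links to S4 and C1. Next to it stands C1, a second methylene carbon, which bears the benzene ring and two hydrogens, one of them the named H1. On that ring a cyano group stands meta to C1. The reaction as drawn is `C[S@@:4](=[O:5])[CH2:2][CH2:1]c1cccc(C#N)c1>>C[S:4][OH:5].N#Cc1cccc([CH:1]=[CH2:2])c1`. As drawn, from left to right, this step is a sulfoxide syn elimination.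

One molecule gives two, with no second reagent drawn on either side, and every species is drawn without a formal charge. Read along the named atoms, the reactant holds the chain H1, C1, C2, S4, O5, with H1 and O5 at its two ends. The bond H1-O5 forms between those ends. The bond H1-C1 breaks, and C2-S4, the link between the carbon chain and sulfur, breaks as well. C1-C2 rises to a double bond, and S4-O5 drops to a single bond. The sulfur product `C[S:4][OH:5]` has a new hydroxyl group, with O5 bearing the former H1, and S4 now bears the methyl group and O5 alone; its sulfur is drawn with no defined configuration. The other product, `N#Cc1cccc([CH:1]=[CH2:2])c1`, has a new vinyl group on the ring. The cyano group, the ring and the methyl group on S4 keep their connections from reactant to products.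

On geometries from B3LYP-D3(BJ)/def2-SVP throughout: electronic energies in the gas phase, with barriers from the reactant at its lowest located minimum. This step's barrier is 32.1 kcal/mol at M06-2X/def2-TZVP and 33.8 kcal/mol at ωB97M-V/def2-TZVP: it moves by +1.7 kcal/mol. Eight of ten of the 48 steps of its class computed alike show a move between +1.1 kcal/mol and +1.8 kcal/mol, with a median of +1.6 kcal/mol: this step lies inside that span. The barrier at M06-2X/def2-TZVP with the class's median added came within 0.5 kcal/mol of the barrier at ωB97M-V/def2-TZVP in eight of ten or more of these steps: allow for as much on a next step of the class. On this step itself 32.1 kcal/mol with the median added gives 33.7 kcal/mol, 0.1 kcal/mol from the 33.8 kcal/mol at ωB97M-V/def2-TZVP: within that allowance; without the median added the miss is 1.7 kcal/mol; this step is itself among the 48 steps counted.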